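The forecaster had the two drawn structures, the list of bonds that change, and the name of the method. It had no geometry, no energy and no bond order from any calculation.

The structures themselves are quickly read. The reactant `C[C@@H:5]1C[N:6]1[N:3](O)[CH:2]=O` is an aziridine whose ring nitrogen N6 carries a second nitrogen, N3. That N3 bears a hydroxyl group and the formyl carbon C2. The ring carbon C5 bears a methyl group. In the product `C[C@H:5](C/[N:6]=[N:3]\O)[CH:2]=O` the three-membered ring is gone. C5-N6 breaks and C2-N3 breaks, while C5-C2 forms, so the formyl group now sits on the methyl-bearing carbon. The two nitrogens are drawn with a double bond between them in the product. The four reacting atoms C2, N3, N6 and C5 make up a ring of four at the saddle point.

The forecaster reasoned that such a tight four-atom arrangement should bring the new carbon-carbon bond together at an awkward angle, and that this should cost energy. Against that cost it expected help from the opening of the small ring and from the new double bond between the nitrogens. The methyl group was thought to support some positive character on the ring carbon, which should ease the cleavage a little. Weighing these, the forecaster judged that the helping factors should offset the poor alignment, and it guessed its barrier on that footing.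

On the look of the transition state, the forecaster argued that a product much more stable than the reactant would point to little bond change. It also reasoned that the four-atom frame should force both breaking bonds to stretch before the carbons could meet, so it guessed a central transition state. For the lengths, the forecaster expected the ring bond to be the weaker of the two and so to be stretched further than the bond from the formyl carbon to nitrogen.

Now the calculation, geometry before energy. The saddle point shows lengths of 2.09 Å for C5-N6 and 1.82 Å for C2-N3 and 2.34 Å for C5-C2 at the transition state. For what comes next, the bond orders are of Wiberg's kind, in the IAO basis and the charges are IAO charges, at B3LYP-D3(BJ)/def2-SVP on the data set's geometries. On the ring bond and the formyl bond: C5-N6 has made 68% of its change in bond order at the transition state, and C2-N3 has made 62% of its change in bond order. On the new carbon-carbon bond: C5-C2 has made 29% of its change in bond order. The calculation also gives an N3-N6 bond order of 1.40. Over the whole set, on average the three forming and breaking bonds stand at 53% of their change in bond order.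

For the energies, what follows is electronic energy at B3LYP-D3/TZVP in the gas phase wherever nothing else is named, with each barrier counted from the reactant as the data set optimised it on its own. The RGD1 data set reports no path followed from this saddle point at a DFT level; it assigned the saddle point to this reaction with a trained classifier; the energies, at B3LYP-D3/TZVP, are the set's own, and the bond orders and charges are ours, at B3LYP-D3(BJ)/def2-SVP on the set's geometries. The data set lists this step in the opposite direction: the side told here as the reactant is the one that it lists as the product, and the barrier told here is counted from the data set's own energies of the saddle point and of that side. The calculation gives a 64.4 kcal/mol barrier in electronic energy at B3LYP-D3/TZVP in the gas phase (above the reactant as the data set optimised it on its own). Between the two sides it gives a reaction energy of -24.5 kcal/mol in electronic energy at B3LYP-D3/TZVP in the gas phase (between the molecules of the two sides, each as the data set optimised it on its own). For the way back there is a reverse barrier in electronic energy at B3LYP-D3/TZVP in the gas phase (above the product as the data set optimised it on its own) that comes to 88.9 kcal/mol.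

That leaves the verdicts, item by item. On the ring bond: the blind forecast of 2.05 Å for C5-N6 at the transition state came out 0.04 Å too short, which counts as a hit. On the bond from the formyl carbon to nitrogen: the forecast of 1.95 Å for C2-N3 came out 0.13 Å too long, which counts as a hit. On the position of the saddle point: the blind forecast that the transition state would be central holds: this is a central transition state. On the height of the climb: the blind forecast of 34.0 kcal/mol for the barrier in electronic energy at B3LYP-D3/TZVP in the gas phase (above the reactant as the data set optimised it on its own) came out 30.4 kcal/mol too low.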